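Both reactants are drawn as four-membered rings with a methoxy group on the imine carbon: `COC1=N[C@H](C(=O)N(C)C)C1` and `COC1=N[C@@H](c2ccncc2)C1`. In the labelled form, `CO[C:2]1=[N:7][C@H:1](C(=O)N(C)C)[CH2:8]1`, the ring runs C1, N7, C2, C8, with the methoxy group on C2 and a plain methylene at C8. The one thing that differs is the group on C1: a dimethylcarbamoyl group in one member, a 4-pyridyl group in the other.

Which bonds must change? Opening the ring breaks C8-C1. C8-C2 rises to a double bond, N7-C1 rises to a double bond, and C2-N7 drops to a single bond. The varied group stands directly on C1, an atom that loses a bond.

What should that group do to the barrier? The forecaster reasoned that a group conjugating with the developing p orbital at C1 would stabilize the transition state. The 4-pyridyl ring was thought to overlap well with the stretching bond. An electron-poor pyridine ring should also accept the electron density that the methoxy-bearing fragment would push toward C1. The forecaster expected the amide carbonyl to be a weaker acceptor because its nitrogen lone pair would already donate into it. The forecaster concluded that an aryl group would be the stronger stabilizer of a stretching carbon-carbon bond. The forecaster expected the 4-pyridyl member to have the lower barrier, and it guessed a definite size for the gap.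

Energies are given in electronic energy at ωB97M-V/def2-TZVP//B3LYP-D3(BJ)/def2-SVP in the gas phase, unless something else is named, and a barrier is counted from the reactant at its lowest located minimum. As to the ordering of the two members, the blind forecast that the 4-pyridyl member would have the lower barrier does not hold: the barrier in electronic energy above the reactant at its lowest located minimum at ωB97M-V/def2-TZVP//B3LYP-D3(BJ)/def2-SVP in the gas phase for the 4-pyridyl member, 42.3 kcal/mol, is higher than that for the dimethylcarbamoyl member, 40.8 kcal/mol. The blind forecast of 2.0 kcal/mol for the gap by which the 4-pyridyl member would lie below the other, both barriers taken in electronic energy above the reactant at its lowest located minimum at ωB97M-V/def2-TZVP//B3LYP-D3(BJ)/def2-SVP in the gas phase, came out 3.5 kcal/mol too large.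

How does the change read from one member to the other? The barrier in electronic energy above the reactant at its lowest located minimum at ωB97M-V/def2-TZVP//B3LYP-D3(BJ)/def2-SVP in the gas phase of the dimethylcarbamoyl member lies 1.5 kcal/mol below that of the 4-pyridyl member.

What happens at the two transition states? The charges are IAO charges and the bond orders are of Wiberg's kind, in the IAO basis, at B3LYP-D3(BJ)/def2-SVP. The transition state is central in both members. The varied group sits on C1, one end of the breaking bond C8-C1, and that atom is the one to ask about next. The charge on C1 at the transition state of the 4-pyridyl member, 0.07 e, is more positive than that at the transition state of the dimethylcarbamoyl member, 0.01 e. The other end of that bond is C8, the carbon that becomes the methylene end. The charge on C8 at the transition state of the 4-pyridyl member, -0.37 e, and that at the transition state of the dimethylcarbamoyl member, -0.36 e, are about the same.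

Where does the step end? In `[CH2:8]=[C:2](/[N:7]=[CH:1]\C(=O)N(C)C)OC` and `[CH2:8]=[C:2](/[N:7]=[CH:1]\c1ccncc1)OC` the ring is gone, with C8 a methylene end on C2 and C1 an imine carbon bound to N7. For the step as a whole, the reaction energy in electronic energy between the separate, relaxed molecules of the two sides at ωB97M-V/def2-TZVP//B3LYP-D3(BJ)/def2-SVP in the gas phase for the 4-pyridyl member, 9.7 kcal/mol, and that for the dimethylcarbamoyl member, 10.7 kcal/mol, are about the same.

One question remains: how far does the gap between the barriers hang on the level? The barrier in electronic energy above the reactant at its lowest located minimum at B3LYP-D3(BJ)/def2-SVP in the gas phase for the 4-pyridyl member, 36.6 kcal/mol, and that for the dimethylcarbamoyl member, 36.5 kcal/mol, are about the same.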